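Here is the molecule in my notes: `Cn1cc(Nc2ncc(Cl)c([NH:2][C@@H:1]3[CH2:3][CH2:6][CH2:8][CH2:4][C@@H:7]3[C:5](N)=O)n2)cn1`. I start at the far end, with the methyl group on a pyrazole nitrogen, and walk along the chain of rings from there. Behind both geometries and energies stands the neural network potential OrbMol v2. A pyrazole carbon carries an amine nitrogen, and that nitrogen links to the pyrimidine at the carbon between its ring nitrogens. Going round the pyrimidine, I pass a carbon holding chlorine, and the next carbon carries the amine N2. The bond N2-C1 takes me off the aromatic part and onto the saturated ring, C1-C3-C6-C8-C4-C7, with the bond C7-C1 completing the loop.

The step is a cyclohexane ring moving out of its chair. Every ring atom takes part in this motion, and no bond is made or broken along the way. The substituents sit on neighbouring ring atoms: N2 hangs from C1, and the bond C7-C5 leads to the carbonyl carbon of a primary amide. The methylene carbons C3, C6, C8 and C4 carry hydrogens alone. The drawing fixes the configuration at C1 and C7, yet it leaves the fold of the ring open.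

How do N2 and C5 stand on the ring at the start? N2 on C1 is equatorial and C5 on C7 is axial in the starting chair. The path starts from this chair, which need not be the lower one.

What shape does the ring reach at the end of this step? From the chair the ring goes over to a twist-boat. And how much pucker does the ring carry at each point along the path? The total pucker of the ring goes from 0.56 Å in the chair to 0.58 Å at the saddle and to 0.79 Å in the twist-boat.

The potential mimics ωB97M-V in def2-TZVPD. What does the step cost?

Counting starts at the first minimum, in gas-phase electronic energy, save where noted. The ring pays a climb of 10.5 kcal/mol in electronic energy to the saddle point, and the thermal treatment gives 10.6 kcal/mol as the free energy of activation at 298 K (Grimme's treatment of low modes). One starting conformer stands behind the barrier.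

Where does the path finish relative to its first minimum? Counted from the start, the final form is 4.4 kcal/mol higher in electronic energy. The free energy of the step at 298 K comes to 4.2 kcal/mol. The last entry in my notes is 6.1 kcal/mol in electronic energy for the reverse step.

Other ways out of this chair, and the other chair, were not computed.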